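The diene `[CH2:7]=[CH:3][C:5](=[CH2:6])CC` and the dienophile `[CH2:9]=[C:2](Br)C=O` can join along four paths, and all four start from this same pair of molecules. In the diene, C5 carries the ethyl group and is bonded to C6 and C3; C3 is bonded to C7, and C6 and C7 are the two methylene ends. In the dienophile, C2 carries the bromine and the aldehyde group, and C9 is its methylene end. Two new bonds must form, and the ends can pair in two ways. On the meta paths, C7-C9 and C6-C2 form; on the para paths, C7-C2 and C6-C9 form. The names come from the six-membered ring as drawn: in `CC[C:5]1=[CH:3][CH2:7][CH2:9][C@:2](Br)(C=O)[CH2:6]1`, the end of both meta paths, one ring atom, C6, stands between C2 and C5, while in `CC[C:5]1=[CH:3][CH2:7][C@:2](Br)(C=O)[CH2:9][CH2:6]1`, the end of the endo para path, two ring atoms stand between them on either side. The exo para path ends in `CC[C:5]1=[CH:3][CH2:7][C@@:2](Br)(C=O)[CH2:9][CH2:6]1`, which is the mirror image of that endo para product; the drawn hand is arbitrary, as each path gives both enantiomers. On every path, C3-C5 rises to a double bond, C7-C3 drops to a single bond, C5-C6 drops to a single bond and C9-C2 drops to a single bond.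

Each pairing goes by two names, endo and exo, with the same bonds changing. At all four transition states the reacting atoms form a ring of six atoms, and the aldehyde's carbonyl group is s-cis to the reacting double bond beside it. Three things stay open. How far has each new bond come? How high is each barrier? Does the pairing or the endo and exo name separate the paths?

For the progress of the bonds, bond orders are Wiberg bond orders in the IAO basis, at B3LYP-D3(BJ)/def2-SVP. For the energies, what follows is electronic energy at ωB97M-V/def2-TZVP on geometries from B3LYP-D3(BJ)/def2-SVP in the gas phase wherever nothing else is named, with each barrier counted from the separated molecules.

Start with the meta pairing under the endo name, which shows lengths of 2.00 Å for C7-C9 and 2.67 Å for C6-C2 at the transition state of the endo meta path. In bond order, C7-C9 has made 50% of its change in bond order, and C6-C2 has made 17% of its change in bond order. The calculation adds a barrier on the endo meta path of 6.4 kcal/mol in electronic energy above the separated molecules at B3LYP-D3(BJ)/def2-SVP in the gas phase.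

The para pairing under the exo name shows lengths of 2.72 Å for C7-C2 and 2.01 Å for C6-C9 at the transition state of the exo para path. In bond order, C7-C2 has made 16% of its change in bond order, and C6-C9 has made 48% of its change in bond order. Next comes a barrier on the exo para path of 7.7 kcal/mol in electronic energy above the separated molecules at B3LYP-D3(BJ)/def2-SVP in the gas phase.

The same pairing under the endo name has lengths of 2.70 Å for C7-C2 and 2.04 Å for C6-C9 at the transition state of the endo para path. In bond order, C7-C2 has made 16% of its change in bond order, and C6-C9 has made 47% of its change in bond order. Beside these stands a barrier on the endo para path of 5.3 kcal/mol in electronic energy above the separated molecules at B3LYP-D3(BJ)/def2-SVP in the gas phase.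

Back on the meta pairing, the exo name brings lengths of 2.02 Å for C7-C9 and 2.62 Å for C6-C2 at the transition state of the exo meta path. In bond order, C7-C9 has made 48% of its change in bond order, and C6-C2 has made 19% of its change in bond order. Then comes a barrier on the exo meta path of 8.4 kcal/mol in electronic energy above the separated molecules at B3LYP-D3(BJ)/def2-SVP in the gas phase.

How do the two endo paths stand against each other? The calculation finds that the barrier in electronic energy above the separated molecules at ωB97M-V/def2-TZVP//B3LYP-D3(BJ)/def2-SVP in the gas phase of the endo para path and that of the endo meta path lie 0.3 kcal/mol apart, which counts as about the same. The endo para path and the endo meta path lie too close to name a winner. Now the exo paths. For the para pairing, the barrier in electronic energy above the separated molecules at ωB97M-V/def2-TZVP//B3LYP-D3(BJ)/def2-SVP in the gas phase of the exo para path lies 1.7 kcal/mol above that of the endo para path. For the meta pairing, the barrier in electronic energy above the separated molecules at ωB97M-V/def2-TZVP//B3LYP-D3(BJ)/def2-SVP in the gas phase of the exo meta path lies 2.1 kcal/mol above that of the endo para path. Across the four paths, in rising order of the barrier in electronic energy above the separated molecules at ωB97M-V/def2-TZVP//B3LYP-D3(BJ)/def2-SVP in the gas phase: the endo para path, 14.1 kcal/mol, and the endo meta path, 14.4 kcal/mol, about the same; the exo para path, 15.8 kcal/mol, and the exo meta path, 16.2 kcal/mol, about the same. The series has a range of 2.1 kcal/mol between the lowest and the highest value of the barrier in electronic energy above the separated molecules at ωB97M-V/def2-TZVP//B3LYP-D3(BJ)/def2-SVP in the gas phase in the series.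

Now the reaction energies. In rising order of the reaction energy in electronic energy between the separate, relaxed molecules of the two sides at ωB97M-V/def2-TZVP//B3LYP-D3(BJ)/def2-SVP in the gas phase: the endo para path, -50.1 kcal/mol, and the exo para path, -50.1 kcal/mol, and the endo meta path, -50.0 kcal/mol, and the exo meta path, -50.0 kcal/mol, about the same.

Which new bond has come further at each saddle point? On the meta pairing, at the transition state of the endo meta path, C6-C2 is less advanced than C7-C9, and at the transition state of the exo meta path, C6-C2 is less advanced than C7-C9. On the para pairing, at the transition state of the endo para path, C7-C2 is less advanced than C6-C9, and at the transition state of the exo para path, C6-C9 is further along than C7-C2. And where do these saddle points stand along the reaction? The transition state is early in all four paths.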